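Read the drawing of `c1cc([C:11]2=[CH:2][CH2:10][CH:4]=[CH:6][CH2:9]2)ccn1>>c1cc(-[c:11]2[cH:9][cH:6][cH:4][cH:10][cH:2]2)ccn1.[H][H]` from the ring carbons that lose hydrogen: C9 and C10 are the two ring methylene carbons, and a pyridine ring sits on C11, right beside C9. C10 has C2 and C4 as neighbours, and C9 has C11 and C6. C9 and C10 are joined through C11 and C2 on one side and through C6 and C4 on the other. The bonds H9-C9 and C10-H10 break, and the new bond H9-H10 forms. The step drawn here, read from left to right, is a loss of dihydrogen from a cyclohexa-1,4-diene to an arene.

The forecaster reasoned that the two hydrogens would leave in one concerted move with no orbital-symmetry penalty. The forecaster expected the barrier to come from breaking two carbon-hydrogen bonds with the new hydrogen-hydrogen bond only partly formed. It thought the pyridyl group would have little influence on the hydrogen transfer. The forecaster expected dihydrogen and the new pi bond to nearly repay the two lost carbon-hydrogen bonds. The new phenyl ring should then tip the balance through aromatic stabilization, and the step should release energy.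

Energies are given in electronic energy at ωB97M-V/def2-TZVP//B3LYP-D3(BJ)/def2-SVP in the gas phase, unless something else is named, and a barrier is counted from the reactant at its lowest located minimum. The calculation arrives at a barrier in electronic energy above the reactant at its lowest located minimum at ωB97M-V/def2-TZVP//B3LYP-D3(BJ)/def2-SVP in the gas phase that comes to 49.4 kcal/mol. On this height, the blind forecast of 43.0 kcal/mol for the barrier in electronic energy above the reactant at its lowest located minimum at ωB97M-V/def2-TZVP//B3LYP-D3(BJ)/def2-SVP in the gas phase lies 6.4 kcal/mol under the calculated value.

Zero-point energy is the vibrational energy that a molecule keeps even in its lowest state. With that term included, the step has a barrier in electronic energy with zero-point energy above the reactant at its lowest located minimum at ωB97M-V/def2-TZVP//B3LYP-D3(BJ)/def2-SVP in the gas phase that comes to 44.9 kcal/mol. Enthalpy gives a barrier in enthalpy above the reactant at its lowest located minimum at ωB97M-V/def2-TZVP//B3LYP-D3(BJ)/def2-SVP in the gas phase that comes to 44.3 kcal/mol. Free energy brings a barrier in free energy (harmonic, 1 atm) above the reactant at its lowest located minimum at ωB97M-V/def2-TZVP//B3LYP-D3(BJ)/def2-SVP in the gas phase that comes to 45.5 kcal/mol. A new treatment of the low modes gives a barrier in free energy (low modes after Grimme, 1 atm) above the reactant at its lowest located minimum at ωB97M-V/def2-TZVP//B3LYP-D3(BJ)/def2-SVP in the gas phase that comes to 45.4 kcal/mol. A change of standard state gives a barrier in free energy (harmonic, 1 M) above the reactant at its lowest located minimum at ωB97M-V/def2-TZVP//B3LYP-D3(BJ)/def2-SVP in the gas phase that comes to 45.5 kcal/mol. With both changes, the step has a barrier in free energy (low modes after Grimme, 1 M) above the reactant at its lowest located minimum at ωB97M-V/def2-TZVP//B3LYP-D3(BJ)/def2-SVP in the gas phase that comes to 45.4 kcal/mol.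

Turning to other methods, on the geometries optimised at B3LYP-D3(BJ)/def2-SVP, the saddle point's and those of the minima on both sides, the barrier in electronic energy above the reactant at its lowest located minimum in the gas phase comes to 46.2 kcal/mol at B3LYP-D3(BJ)/def2-SVP, 46.4 kcal/mol at B3LYP-D3(BJ)/def2-TZVP, 46.3 kcal/mol at PBE0-D3(BJ)/def2-SVP, 51.1 kcal/mol at ωB97X-D/6-311+G(d,p) and 49.4 kcal/mol at ωB97M-V/def2-TZVP. On the basis set, set against B3LYP-D3(BJ)/def2-SVP, B3LYP-D3(BJ)/def2-TZVP//B3LYP-D3(BJ)/def2-SVP moves the barrier, counted from the reactant at its lowest located minimum, by 0.1 kcal/mol, which counts as about the same, both in electronic energy in the gas phase. On the functional, set against B3LYP-D3(BJ)/def2-SVP, PBE0-D3(BJ)/def2-SVP//B3LYP-D3(BJ)/def2-SVP moves the barrier, counted from the reactant at its lowest located minimum, by 0.1 kcal/mol, which counts as about the same, both in electronic energy in the gas phase. The third comparison is plain: set against B3LYP-D3(BJ)/def2-SVP, ωB97X-D/6-311+G(d,p)//B3LYP-D3(BJ)/def2-SVP raises the barrier, counted from the reactant at its lowest located minimum, by 4.9 kcal/mol, both in electronic energy in the gas phase.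

Continuum solvent comes last: going from the gas phase to a conductor-like polarizable continuum model of toluene at B3LYP-D3(BJ)/def2-SVP, in electronic energy, moves the barrier, counted from the reactant at its lowest located minimum, by 0.1 kcal/mol, which counts as about the same, and going from the gas phase to the SMD (solvation model based on density) continuum model of toluene at B3LYP-D3(BJ)/def2-SVP, in electronic energy, moves the barrier, counted from the reactant at its lowest located minimum, by 0.2 kcal/mol, which counts as about the same. The second solvent goes the same way through both models: going from the gas phase to a conductor-like polarizable continuum model of acetonitrile at B3LYP-D3(BJ)/def2-SVP, in electronic energy, moves the barrier, counted from the reactant at its lowest located minimum, by 0.2 kcal/mol, which counts as about the same, and going from the gas phase to the SMD (solvation model based on density) continuum model of acetonitrile at B3LYP-D3(BJ)/def2-SVP, in electronic energy, moves the barrier, counted from the reactant at its lowest located minimum, by 0.0 kcal/mol, which counts as about the same.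

Where does the step lead? The path ends with a reaction energy in electronic energy between the minima at the two ends of the path at ωB97M-V/def2-TZVP//B3LYP-D3(BJ)/def2-SVP in the gas phase that comes to -0.3 kcal/mol. It also shows a reaction energy in electronic energy between the minima at the two ends of the path at B3LYP-D3(BJ)/def2-SVP in the gas phase that comes to -2.6 kcal/mol. The two sides show a reaction energy in electronic energy between the separate, relaxed molecules of the two sides at ωB97M-V/def2-TZVP//B3LYP-D3(BJ)/def2-SVP in the gas phase that comes to 0.8 kcal/mol. The blind forecast of -8.0 kcal/mol for the reaction energy in electronic energy between the separate, relaxed molecules of the two sides at ωB97M-V/def2-TZVP//B3LYP-D3(BJ)/def2-SVP in the gas phase lies 8.8 kcal/mol under the calculated value.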